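Student: In `Clc1cccc([C:5]([CH:2]=[C:1]=[O:10])=[O:7])c1.C1C[C:3](=[O:6])C1>>Clc1cccc([C:5]2=[CH:2][C:1](=[O:10])[O:6][C:3]3(CCC3)[O:7]2)c1`, which bonds change, and what sits at the atoms that react?

Tutor: Two bonds have to be made, O7-C3 and C1-O6. The rest is a change of bond order: C3-O6 drops to a single bond, as do O7-C5 and C2-C1, and C5-C2 rises to a double bond. The step drawn here, read from left to right, is a [4+2] cycloaddition of an alpha-oxoketene with a carbonyl compound to a 1,3-dioxin-4-one.

Let us take the molecules one at a time. The alpha-oxoketene is `[O:10]=[C:1]=[CH:2][C:5](=[O:7])c1cccc(Cl)c1`. Its C5 is a carbonyl carbon: it carries O7, C2 and a benzene ring with a chlorine meta to C5. C2 bears one hydrogen and is double-bonded to C1, and C1 is also double-bonded to O10. Now read along the chain O7, C5, C2, C1: it has four atoms, and its two ends are the atoms that take the new bonds.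

The carbonyl compound is `[O:6]=[C:3]1CCC1`, cyclobutanone. Its C3 belongs to a four-membered carbon ring, stands between two methylene carbons, is double-bonded to O6 and bears no hydrogen. C3 and O6 are the two atoms that meet the ends of that chain.

In the product, `[O:10]=[C:1]1[CH:2]=[C:5](c2cccc(Cl)c2)[O:7][C:3]2(CCC2)[O:6]1`, the new ring has six members: C5, C2, C1, O6, C3 and O7. C3 now bears two oxygens, O6 and O7, and is the spiro atom shared with the four-membered ring. C1 stays a carbonyl carbon with O10 and now holds O6. C5 keeps its benzene ring, and C2 keeps its hydrogen.

Electronic energies in the gas phase, barriers from the complex of the two partners; both levels on geometries from B3LYP-D3(BJ)/def2-SVP. From the separated molecules this step's barrier at B3LYP/def2-SVP reads 3.9 kcal/mol; they first bind to a complex 3.4 kcal/mol below them, and from that complex the barriers here are counted. The depth of the complex is no sharp number here: in a double-zeta basis close partners borrow each other's basis functions, and that lowers both the complex and the transition state by a few kcal/mol against the separated molecules. At B3LYP/def2-SVP this step's barrier is 7.3 kcal/mol, at B3LYP-D3(BJ)/def2-SVP 6.3 kcal/mol: a move by -1.0 kcal/mol. Over 248 steps of the class, computed alike, that change has a median of -0.7 kcal/mol; its middle eight tenths run from -1.7 kcal/mol to +1.4 kcal/mol: this step lies inside that span. A next step of this class computed alike: its barrier at B3LYP/def2-SVP plus the class's median, give or take 2.1 kcal/mol, is what to expect at B3LYP-D3(BJ)/def2-SVP: it held in eight of ten or more of these steps. On this step itself 7.3 kcal/mol with the median added gives 6.6 kcal/mol, 0.3 kcal/mol from the 6.3 kcal/mol at B3LYP-D3(BJ)/def2-SVP: within that allowance; with nothing added the two barriers lie 1.0 kcal/mol apart; this step is itself among the 248 steps counted.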